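In `CC(O)[CH:8](N)[C:5]#[N:6]` the carbon C8 carries four different things: a hydrogen, an amino group, the carbon that bears the hydroxyl and methyl groups, and the cyano carbon C5, which is triply bonded to N6. In the product `CC(O)[CH:8](N)[N+:6]#[C-:5]` the same three neighbours remain on C8, but the two-atom unit is attached the other way round: N6, now with a formal positive charge, is joined to C8, and C5 is terminal with a formal negative charge. Read from the drawings, the step is a nitrile to isonitrile rearrangement within one molecule. The bond C8-C5 breaks and the bond C8-N6 forms, while the triple bond between C5 and N6 is drawn unchanged on both sides. At the saddle point the reacting atoms C8, C5 and N6 form a ring of three atoms.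

The saddle point and the minima on either side of it were optimised at B3LYP-D3(BJ)/def2-SVP in the gas phase; the other levels discussed are single points on those geometries. Two questions are open. How high is the barrier for turning the cyano group round on C8? And by how much does that number move when the level is changed while the geometries are kept?

As to convention, barriers are counted from the minimum at the reactant end of the path; unless something else is named they are given in electronic energy, in the gas phase, at B3LYP-D3(BJ)/def2-SVP.

The shifts come before the barriers. The geometry's own level differs from its nearest relative in the dispersion term alone, and at B3LYP-D3(BJ)/def2-SVP, in electronic energy, the D3(BJ) dispersion term lowers the barrier, counted from the minimum at the reactant end of the path, by 1.1 kcal/mol. The second change replaces both the functional and the basis set: set against B3LYP-D3(BJ)/def2-SVP, ωB97M-V/def2-TZVP//B3LYP-D3(BJ)/def2-SVP lowers the barrier, counted from the minimum at the reactant end of the path, by 2.3 kcal/mol, both in electronic energy in the gas phase.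

What these comparisons cover is one saddle point and three levels, and they say nothing beyond this case. For the barriers themselves, on the geometries optimised at B3LYP-D3(BJ)/def2-SVP, the saddle point's and those of the minima on both sides, the barrier in electronic energy above the minimum at the reactant end of the path in the gas phase comes to 53.8 kcal/mol at B3LYP-D3(BJ)/def2-SVP, 54.9 kcal/mol at B3LYP/def2-SVP and 51.5 kcal/mol at ωB97M-V/def2-TZVP.

The remaining question is where the isonitrile lies relative to the nitrile. At the geometry's own level the calculation gives a reaction energy of 16.4 kcal/mol in electronic energy between the minima at the two ends of the path at B3LYP-D3(BJ)/def2-SVP in the gas phase. With the dispersion term left out, the result is a reaction energy of 16.6 kcal/mol in electronic energy between the minima at the two ends of the path at B3LYP/def2-SVP//B3LYP-D3(BJ)/def2-SVP in the gas phase. The third level yields a reaction energy of 16.6 kcal/mol in electronic energy between the minima at the two ends of the path at ωB97M-V/def2-TZVP//B3LYP-D3(BJ)/def2-SVP in the gas phase.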